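The bonds that have to be made and broken are read off the labelled reaction `CC[C:9]#[N+:6][CH2-:8].C[C:1]1=[CH:5]C1>>CC[C:9]1=[N:6][CH2:8][C@H:5]2C[C@@:1]12C`. As drawn, from left to right, this step is a 1,3-dipolar cycloaddition of a nitrile ylide to an alkene. Two bonds form, C9-C1 and C8-C5, and no bond breaks as drawn. On the left stands the nitrile ylide `[CH2-:8][N+:6]#[C:9]CC`: C9 carries an ethyl group and is triply bonded to N6, which bears the formal positive charge, and N6 is joined to C8, a methylene end with the formal negative charge. The alkene `C[C:1]1=[CH:5]C1` is a cyclopropene: C1 carries a methyl group, C5 carries one hydrogen, and a ring methylene closes the three-membered ring on their double bond. The product `CC[C:9]1=[N:6][CH2:8][C@H:5]2C[C@@:1]12C` is a neutral bicyclic imine. C1-C5 drops to a single bond, and the triple bond at C9 is a double bond to N6 in the product. A five-membered ring of C9, N6, C8, C5 and C1 shares C1-C5 with the three-membered ring, and C1 and C5 are drawn as stereocentres. Both levels are run on one set of geometries, from B3LYP-D3(BJ)/def2-SVP; the comparison is of electronic energies in the gas phase; reaction energies are differences between the separate, relaxed molecules of the two sides. This step's reaction energy reads -95.8 kcal/mol at B3LYP-D3(BJ)/def2-SVP and -102.7 kcal/mol at ωB97M-V/def2-TZVP: the reaction energy shifts by -6.9 kcal/mol. For this class (262 counted steps), the shift has its median at -6.6 kcal/mol; -7.9 kcal/mol to -5.8 kcal/mol holds eight of ten; this step is among those counted and lies inside that span. As to a further step of the class, the reaction energy at ωB97M-V/def2-TZVP is estimated as the one at B3LYP-D3(BJ)/def2-SVP less 6.6 kcal/mol; the margin is 1.3 kcal/mol (how far the span above reaches from its median); the margin tells how well the one level can stand in for the other in this class, not how accurate either is. Applied to this step, the rule turns -95.8 kcal/mol into -102.4 kcal/mol (less 6.6 kcal/mol); the value computed at ωB97M-V/def2-TZVP is -102.7 kcal/mol, a gap of 0.3 kcal/mol, inside the margin.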